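On seeing the structures, the forecaster thought of ethylene being spliced into a carbon-carbon single bond in one motion. The reactants are `[CH2:7]=[CH2:9]` and `[H]/N=C(\N)[C:6](=O)[CH2:4]C`, and the product is `[H]/N=C(\N)[C:6](=O)[CH2:9][CH2:7][CH2:4]C`. Read off the drawings, C4-C6 breaks, the new bond C9-C6 forms at the carbonyl carbon, and C7-C4 forms at the methylene carbon that carries the methyl group. The four labelled carbons make up a ring of four atoms at the saddle point.

The forecaster reasoned that a saturated single bond would overlap poorly with the alkene in such a four-membered arrangement. It reasoned that no lone pair would come to the aid of the ring, and it therefore expected a very high barrier. The forecaster thought that the carbonyl group would make its carbon somewhat electrophilic. The oxygen and the amidine nitrogens were expected to take up developing charge, so that stretching the breaking bond should cost somewhat less than in a plain alkane. The forecaster judged that this help would be slight, and that unsubstituted ethylene would give the forming bonds no polar assistance. Because all changes were pictured as happening in one motion, the forecaster expected a central transition state. The breaking bond and the forming bond at the carbonyl carbon were expected to be stretched to much the same length.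

The geometry of the saddle point comes next. The calculation gives C9-C6 at 1.68 Å and C7-C4 at 2.34 Å and C4-C6 at 1.93 Å at the transition state. On the two forming bonds: C9-C6 at the transition state, 1.68 Å, is shorter than C7-C4, 2.34 Å. For what follows, bond orders are Wiberg bond orders in the IAO basis and charges are IAO charges, at B3LYP-D3(BJ)/def2-SVP on the data set's geometries. The calculation gives a bond order of 0.69 for C9-C6 at the transition state, a bond order of 0.24 for C7-C4 and a bond order of 0.55 for C4-C6. The former double bond of ethylene shows a bond order of 1.22 for C9-C7. On how far each forming bond has come: C9-C6 has made 69% of its change in bond order, and C7-C4 has made 23% of its change in bond order. For the breaking bond, C4-C6 has made 45% of its change in bond order. Over the whole ring, the three forming and breaking bonds have made 46% of their change in bond order on average. The charges in the ring are a charge of 0.31 e on C6, a charge of -0.29 e on C4 and a charge of -0.28 e on C9.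

The question of height remains. For the energies, barriers are counted from the separate reactants, each as the data set optimised it on its own; unless something else is named they are given in electronic energy, in the gas phase, at B3LYP-D3/TZVP. Bond orders and charges are ours, at B3LYP-D3(BJ)/def2-SVP on the geometries of the RGD1 data set; the energies are that set's own, at B3LYP-D3/TZVP; the set assigned the saddle point to this reaction with a trained classifier, and it reports no path followed from it at a DFT level. The calculation gives a barrier of 67.0 kcal/mol in electronic energy at B3LYP-D3/TZVP in the gas phase (above the separate reactants, each as the data set optimised it on its own). Between the two sides it gives a -23.1 kcal/mol reaction energy in electronic energy at B3LYP-D3/TZVP in the gas phase (between the molecules of the two sides, each as the data set optimised it on its own). For the way back it gives a reverse barrier of 90.1 kcal/mol in electronic energy at B3LYP-D3/TZVP in the gas phase (above the product as the data set optimised it on its own).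

The verdicts are taken item by item. On the position of the saddle point: the blind forecast that the transition state would be central holds: the transition state is central. On the bond to the carbonyl carbon: the blind forecast of 2.10 Å for C9-C6 at the transition state is 0.42 Å longer than the calculated value. On the bond that breaks: the forecast of 2.15 Å for C4-C6 is 0.22 Å longer than the calculated value. On the height: the blind forecast of 70.0 kcal/mol for the barrier in electronic energy at B3LYP-D3/TZVP in the gas phase (above the separate reactants, each as the data set optimised it on its own) lies 3.0 kcal/mol over the calculated value.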